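The bonds that have to be made and broken are read from the labelled reaction `C[N:9]1[C:1](=[O:6])[C:7](=[O:3])[CH:5]=[C:10]1c1cccc(C#N)c1>>C/[N:9]=[C:10](\c1cccc(C#N)c1)[CH:5]=[C:7]=[O:3].[C-:1]#[O+:6]`. As drawn, from left to right, this step is a loss of carbon monoxide from a pyrrole-2,3-dione to an imidoylketene. The reactant is a five-membered ring of N9, C1, C7, C5 and C10. N9 carries a methyl group and is bonded to C1 and C10. C1 is an amide carbonyl carbon bearing O6, and it is joined to C7, a ketone carbon bearing O3. C7 is joined to C5, which carries the one hydrogen on the ring and stands in a double bond to C10. C10 bears a phenyl ring with a cyano group meta to the point of attachment. Two bonds break, N9-C1 and C1-C7, and both belong to C1; no bond forms between atoms that were apart. C1 leaves with O6 as carbon monoxide, drawn with a formal negative charge on C1 and a formal positive charge on O6. C1-O6 is drawn double in the reactant and triple in this product. The other product is an open chain. In it, N9-C10 rises to a double bond, the imine unit, with the methyl group on N9 and the aryl ring on C10. C5-C10 drops to a single bond, and C7-C5 rises to a double bond. C7 stands between C5 and O3 with a double bond to each, the ketene unit at the end of the chain. Barriers are told in electronic energy, at B3LYP-D3(BJ)/def2-SVP; the geometries are those optimised in the gas phase, and a solvent model enters by single-point energies on them; a barrier is counted from the reactant at its lowest located minimum. This step has a barrier of 44.7 kcal/mol in the gas phase and one of 47.6 kcal/mol in a conductor-like polarizable continuum model of toluene: the change of medium shifts the barrier by +2.9 kcal/mol. Among the steps counted for the class, 245 in all, the shifts centre on a median of +2.8 kcal/mol, with eight of ten inside +2.1 kcal/mol to +3.2 kcal/mol; this step is one of the counted; it lies within that span. As for a further step of this class, its barrier in the gas phase plus 2.8 kcal/mol stands for the one in the conductor-like model of toluene, in most cases within 0.7 kcal/mol (so far does the span reach from its median); the margin takes up the spread of the shift: how near a continuum model comes to a real solvent is another matter. On the present step 44.7 kcal/mol plus 2.8 kcal/mol comes out at 47.5 kcal/mol, beside 47.6 kcal/mol computed in the conductor-like model of toluene, so that 0.1 kcal/mol lies between the two, inside the margin; the barrier in the gas phase, left as it is, lies 2.9 kcal/mol from the value computed in the conductor-like model of toluene.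

How often such an estimate holds was counted on some computed cases of the class; for further cases it may hold less often.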